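`C[N+:7](C)([O-:4])[CH2:9]/[CH:3]=[CH:2]/c1ccc(F)cc1>>C[N:7](C)[O:4][C@H:2](c1ccc(F)cc1)[CH:3]=[CH2:9]`

`C[N+:7](C)([O-:4])[CH2:9]/[CH:3]=[CH:2]/c1ccc(C#N)cc1>>C[N:7](C)[O:4][C@@H:2](c1ccc(C#N)cc1)[CH:3]=[CH2:9]`

The two reactions drawn here belong to one class: read from left to right, each is a [2,3]-Meisenheimer rearrangement of an allylic amine oxide.

Both the 4-fluorophenyl member and the 4-cyanophenyl member share one reacting framework. In each reactant, N7 carries two methyl groups, the oxygen O4 and the methylene carbon C9, with a formal positive charge on N7 and a formal negative charge on O4. C9 is bonded to the alkene carbon C3, and C3 is double-bonded to C2. The five atoms O4, N7, C9, C3 and C2 form an open chain, with O4 and C2 at its two ends. In the same step, in both members, C2-O4 forms and C9-N7 breaks. C3-C9 rises to a double bond, and C2-C3 drops to a single bond. The nitrogen-oxygen bond stays in place, and both methyl groups remain on N7. The one group that is changed is the aryl group on C2, which is 4-fluorophenyl in the one member and 4-cyanophenyl in the other. C2 is an atom that gains a bond, the one to O4, and the changed group sits directly on it. Within that group, the fluorine atom or the cyano group stands on the ring carbon opposite the bond to C2. Each product is a neutral open-chain hydroxylamine ether: N7 bears its two methyl groups and O4, O4 is bonded to C2, and C2 carries a hydrogen, the aryl group and a terminal vinyl group made of C3 and C9. C2 is a stereocentre in each product as drawn.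

A gap is called only where it is larger than 1.0 kcal/mol; every barrier below is an electronic energy in the gas phase; either member's barrier starts from the reactant at its lowest located minimum; both levels use one set of geometries, optimised at B3LYP-D3(BJ)/def2-SVP. At B3LYP-D3(BJ)/def2-SVP one finds a barrier of 9.4 kcal/mol for the 4-fluorophenyl member and of 9.7 kcal/mol for the 4-cyanophenyl member: 0.3 kcal/mol apart, and so too close to call. At ωB97M-V/def2-TZVP the barrier is 20.5 kcal/mol for the 4-fluorophenyl member and 21.9 kcal/mol for the 4-cyanophenyl member; between the two lies a gap of 1.4 kcal/mol, the 4-fluorophenyl member being the lower. The 4-fluorophenyl member's barrier moves by +11.1 kcal/mol from B3LYP-D3(BJ)/def2-SVP to ωB97M-V/def2-TZVP, the 4-cyanophenyl member's by +12.2 kcal/mol; taken as the 4-cyanophenyl member's barrier less the 4-fluorophenyl member's, the gap is +0.3 kcal/mol at B3LYP-D3(BJ)/def2-SVP and +1.4 kcal/mol at ωB97M-V/def2-TZVP, a move of 1.1 kcal/mol. Taking the counted pairs of the class together, 40 pairs of 31 reactions, a single barrier moves by a median of 11.2 kcal/mol, the gap of a pair by a median of 0.8 kcal/mol, signs left aside; eight of ten gaps stay within 1.5 kcal/mol; the order that is called at B3LYP-D3(BJ)/def2-SVP, in 19 pairs, stands at ωB97M-V/def2-TZVP in 17, is turned round in none and is too close to call in 2; the count takes in this pair too. Should a further pair of this class come up, the gap at B3LYP-D3(BJ)/def2-SVP stands for the gap at ωB97M-V/def2-TZVP, give or take 1.5 kcal/mol in eight cases of ten; a single barrier is another matter: its median move, 11.2 kcal/mol, is at least twice the gap's, 0.8 kcal/mol; these numbers leave aside how near either level comes to the truth. This pair's gap moves by 1.1 kcal/mol, within the allowance of 1.5 kcal/mol; too close to call at B3LYP-D3(BJ)/def2-SVP, the pair's order is called at ωB97M-V/def2-TZVP: the 4-fluorophenyl member has the lower barrier.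

How often such an estimate holds was counted on some computed cases of the class; for further cases it may hold less often.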